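`CC(C)/[CH:4]=[S+:2]/[O-:6].C/[CH:3]=[CH:7]\c1ccco1`

Which bonds have to be made and broken in this step, and how far does its barrier shift?

The bonds to be made are C4-C3 and O6-C7, and the labels in the drawn reaction locate them: `CC(C)/[CH:4]=[S+:2]/[O-:6].C/[CH:3]=[CH:7]\c1ccco1>>CC(C)[C@@H:4]1[S:2][O:6][C@H:7](c2ccco2)[C@@H:3]1C`.

As drawn, from left to right, this step is a 1,3-dipolar cycloaddition of a sulfine (a thiocarbonyl oxide) to an alkene. This sulfine has two forms, and this step starts from the one with the larger group on carbon across from the oxygen; its barrier and reaction energy count from that form alone.

Take the sulfine `CC(C)/[CH:4]=[S+:2]/[O-:6]` atom by atom. C4 carries an isopropyl group and one hydrogen and is double-bonded to S2. S2 holds a positive formal charge and is single-bonded to O6, which holds a negative one. The alkene `C/[CH:3]=[CH:7]\c1ccco1` has its double bond between C3 and C7. C3 carries a methyl group and one hydrogen. C7 carries one hydrogen and a furan ring, joined through the ring carbon next to the furan oxygen. The methyl group and the furan ring stand cis across that double bond.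

No atom pair comes apart as drawn: C4-S2 drops to a single bond, and C3-C7 drops to a single bond. The product holds a ring of five atoms, running C4, S2, O6, C7 and C3 in that order, and it carries no formal charges. C4, C3 and C7 are stereocentres in the product.

The structures are the gas-phase ones throughout, and a solvent model is laid on them in single-point calculations; all barriers rest on electronic energies from B3LYP-D3(BJ)/def2-SVP; barriers are heights above the separated molecules. The barrier of this step is 9.1 kcal/mol in the gas phase, 9.6 kcal/mol in a conductor-like polarizable continuum model of toluene; that makes a shift of +0.5 kcal/mol. Taking the 492 counted steps of the class together, this change of medium moves the barrier by +1.3 kcal/mol in the median; +0.7 kcal/mol to +1.9 kcal/mol covers eight of ten steps; this step belongs to those counted and lies below that span. Should a further step of the class come up, the barrier in the conductor-like model of toluene is estimated as the one in the gas phase plus 1.3 kcal/mol, the margin being 0.6 kcal/mol, the farthest that the span runs from its median; the margin speaks of the shift alone and leaves open whether the continuum model is right. With this step's own numbers the rule reads 9.1 kcal/mol plus 1.3 kcal/mol, or 10.4 kcal/mol; in the conductor-like model of toluene the calculation finds 9.6 kcal/mol, so that 0.8 kcal/mol lies between the two, outside the margin; the barrier in the gas phase, left as it is, lies 0.5 kcal/mol from the value computed in the conductor-like model of toluene: nearer than the rule's estimate. The def2-SVP basis is too small for the bonds of oxidised sulfur. On the same geometries the more reliable ωB97M-V/def2-TZVP gives this step a gas-phase barrier of 20.9 kcal/mol.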